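Which number do you mean when you say "the barrier" of this step?

Two bonds have to form in `FC(F)[C:2]#[N+:3][S-:5].CC[C:4](C1CC1)=[O:1]>>CC[C@:4]1(C2CC2)[S:5][N:3]=[C:2](C(F)F)[O:1]1`: C2-O1 and S5-C4. The O1-C4 double bond drops to a single bond, and C2-N3 is drawn triple on the left and double on the right. C2 carries the difluoromethyl group, and C4 carries an ethyl group and a cyclopropyl group. On the left, S5 bears a formal negative charge and N3 a formal positive charge; on the right, neither bears one. The product holds a five-membered ring with one oxygen, one sulfur and one nitrogen in it.

As drawn, from left to right, this step is a 1,3-dipolar cycloaddition of a nitrile sulfide to a carbonyl group.

The path crosses a saddle point, and several correct numbers can be quoted for that one structure. How high does it stand? Which kind of energy is being counted? And from which starting point? Let us take these questions patiently, one at a time.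

We need a convention to begin with: what follows is electronic energy at ωB97M-V/def2-TZVP on geometries from B3LYP-D3(BJ)/def2-SVP in the gas phase wherever nothing else is named, with each barrier counted from the separated molecules. For this saddle point the calculation gives a barrier in electronic energy above the separated molecules at ωB97M-V/def2-TZVP//B3LYP-D3(BJ)/def2-SVP in the gas phase that comes to 6.4 kcal/mol.

Now go through the kinds of energy in turn. Zero-point energy is the vibrational energy that a molecule retains even in its lowest vibrational state. Including it, going from electronic energy to electronic energy with zero-point energy at B3LYP-D3(BJ)/def2-SVP in the gas phase raises the barrier, counted from the separated molecules, by 1.2 kcal/mol. The saddle point then carries a barrier in electronic energy with zero-point energy above the separated molecules at ωB97M-V/def2-TZVP//B3LYP-D3(BJ)/def2-SVP in the gas phase that comes to 7.6 kcal/mol.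

Enthalpy is the next kind to look at. Here, going from electronic energy to enthalpy at B3LYP-D3(BJ)/def2-SVP in the gas phase moves the barrier, counted from the separated molecules, by 0.7 kcal/mol, which counts as about the same. In these terms the step has a barrier in enthalpy above the separated molecules at ωB97M-V/def2-TZVP//B3LYP-D3(BJ)/def2-SVP in the gas phase that comes to 7.1 kcal/mol.

Then comes free energy, and with it a new picture of the same structure. In the harmonic treatment, going from electronic energy to free energy (harmonic, 1 atm) at B3LYP-D3(BJ)/def2-SVP in the gas phase raises the barrier, counted from the separated molecules, by 14.9 kcal/mol. The calculation places the saddle point at a barrier in free energy (harmonic, 1 atm) above the separated molecules at ωB97M-V/def2-TZVP//B3LYP-D3(BJ)/def2-SVP in the gas phase that comes to 21.3 kcal/mol.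

Two choices remain, the treatment of low modes and the standard state. With the low modes handled differently, the step has a barrier in free energy (low modes after Grimme, 1 atm) above the separated molecules at ωB97M-V/def2-TZVP//B3LYP-D3(BJ)/def2-SVP in the gas phase that comes to 21.5 kcal/mol. Changing the standard state in the harmonic treatment yields a barrier in free energy (harmonic, 1 M) above the separated molecules at ωB97M-V/def2-TZVP//B3LYP-D3(BJ)/def2-SVP in the gas phase that comes to 19.4 kcal/mol. With both choices made, the computed figure is a barrier in free energy (low modes after Grimme, 1 M) above the separated molecules at ωB97M-V/def2-TZVP//B3LYP-D3(BJ)/def2-SVP in the gas phase that comes to 19.6 kcal/mol.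

Now return to electronic energy and look at the starting point. The separated molecules are one zero. The complex of the two partners, at the reactant end of the path, is another. Counted from that complex, the calculation finds a barrier in electronic energy above the complex of the two partners at ωB97M-V/def2-TZVP//B3LYP-D3(BJ)/def2-SVP in the gas phase that comes to 14.8 kcal/mol.

How far apart do the two zeros lie? Counted from the complex of the two partners the barrier in electronic energy at B3LYP-D3(BJ)/def2-SVP in the gas phase is 10.8 kcal/mol higher than counted from the separated molecules. Keep basis-set superposition in mind: with a double-zeta basis, partners that sit close use each other's basis functions, so the complex and the saddle point both come out a few kcal/mol too low relative to the separated molecules.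

Where does the step lead? The step has a -31.5 kcal/mol reaction energy in electronic energy between the minima at the two ends of the path at ωB97M-V/def2-TZVP//B3LYP-D3(BJ)/def2-SVP in the gas phase. The path also shows a -21.3 kcal/mol reaction energy in electronic energy between the minima at the two ends of the path at B3LYP-D3(BJ)/def2-SVP in the gas phase.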